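What has to happen to the three-membered ring of `CC1(C)N[C@H]1C#N` for the open chain `CC(C)N[C+]=C=[N-]` to come out of it?

Read the labelled reaction, `C[C:5]1(C)[NH:3][C@H:9]1C#N>>C[CH:5](C)[NH:3][C+:9]=C=[N-]`. In the reactant, C5, N3 and C9 make up the ring. C5 carries two methyl groups. C9 carries the cyano group and the hydrogen H9. In the product the ring is gone: C5-C9 breaks, C9-H9 breaks, and C5-H9 forms. H9 changes its partner from one ring carbon to the neighbouring one. C9 is left with N3 and the former cyano carbon as its only neighbours, and it is drawn with a positive formal charge, the terminal nitrogen with a negative one.

Which atoms take part at the saddle point? C5, C9 and H9, a ring of three reacting atoms. N3 holds on to both carbons in reactant and product alike.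

The energies at ωB97X-D3/def2-TZVP are electronic energies in the gas phase, each side as the set optimised it: the energies and the saddle point come from the data set of Grambow, Pattanaik and Green, which checked that the motion of the imaginary mode fits the bonds that change and reports no path followed down from the saddle point. Ours, at B3LYP-D3(BJ)/def2-SVP on the set's geometries, are the bond orders (Wiberg, IAO basis), the IAO charges and any energy named at that level.

How are the three distances arranged in that triangle? For reference, the ring bond and the bond to hydrogen show C5-C9 measuring 1.49 Å in the reactant and C9-H9 measuring 1.08 Å. The optimised saddle point has C5-H9 at 1.18 Å and C9-H9 at 1.50 Å and C5-C9 at 1.87 Å at the transition state. The new bond to hydrogen can be held against its final value, C5-H9 measuring 1.09 Å in the product.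

How far has each bond changed, counted in bond order? On the hydrogen's two bonds: C9-H9 has made 73% of its change in bond order at the transition state, and C5-H9 has made 68% of its change in bond order. At the transition state, C9-H9 and C5-H9 are about equally far along. For the ring bond, C5-C9 has made 63% of its change in bond order at the transition state.

Do the three changes go evenly? The analysis yields a synchronicity of 0.96 at the transition state.

Which side does the saddle point look like? On average the three forming and breaking bonds stand at 68% of their change in bond order at the transition state, and this is a late transition state.

Does H9 carry a different charge while it sits between the two carbons? The charges come out as 0.17 e on H9 in the reactant and 0.21 e on H9 at the transition state.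

What does the bond from N3 to the carbon that gives up two partners show? The calculation finds an N3-C9 bond order of 1.07.

How high is the climb? Opening the ring and shifting H9 in this one step has a barrier above the reactant that comes to 76.9 kcal/mol.

How do the two sides compare? The ring and the open chain are separated by a reaction energy of 22.0 kcal/mol.

And the way back, from the chain to the ring? It has a reverse barrier of 54.9 kcal/mol above the product.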